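A: Here is the step: `C[C:5](C)=[CH:8][C:4](C)(O)[O:2]O>>C[C:5](C)([O:2]O)/[CH:8]=[C:4](/C)O`. On the left, C5 carries two methyl groups and a double bond to C8, which bears one hydrogen. Next to C8 stands C4, with a methyl group, a hydroxyl group and the hydroperoxy group, attached through O2.

B: And on the right?

A: The hydroperoxy group is now attached to C5, beside the two methyl groups, and C4 keeps its methyl and hydroxyl groups. So C4-O2 breaks, C5-O2 forms, C5-C8 drops to a single bond and C4-C8 rises to a double bond.

B: Where do the geometries come from?

A: The saddle point, where the reacting atoms form a ring of four atoms, and the minima on both sides were optimised at B3LYP-D3(BJ)/def2-SVP in the gas phase. Every other level is a single point on those geometries.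

B: Then three questions are open. How high is the barrier for this shift of the hydroperoxy group? What does each of the other levels give for it? And where does the product end of the path lie?

A: Start with the convention: barriers are counted from the minimum at the reactant end of the path; unless something else is named they are given in electronic energy, in the gas phase, at B3LYP-D3(BJ)/def2-SVP. For this step the calculation finds a barrier in electronic energy above the minimum at the reactant end of the path at B3LYP-D3(BJ)/def2-SVP in the gas phase that comes to 47.7 kcal/mol.

B: And B3LYP/def2-SVP?

A: That single point gives a barrier in electronic energy above the minimum at the reactant end of the path at B3LYP/def2-SVP//B3LYP-D3(BJ)/def2-SVP in the gas phase that comes to 48.4 kcal/mol.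

B: And ωB97M-V/def2-TZVP?

A: There the computed value is a barrier in electronic energy above the minimum at the reactant end of the path at ωB97M-V/def2-TZVP//B3LYP-D3(BJ)/def2-SVP in the gas phase that comes to 53.8 kcal/mol.

B: Now the two ends of the path. What separates them?

A: Between them stands a reaction energy in electronic energy between the minima at the two ends of the path at B3LYP-D3(BJ)/def2-SVP in the gas phase that comes to 4.0 kcal/mol. Next comes a reaction energy in electronic energy between the minima at the two ends of the path at B3LYP/def2-SVP//B3LYP-D3(BJ)/def2-SVP in the gas phase that comes to 4.1 kcal/mol. Then comes a reaction energy in electronic energy between the minima at the two ends of the path at ωB97M-V/def2-TZVP//B3LYP-D3(BJ)/def2-SVP in the gas phase that comes to 3.7 kcal/mol.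

B: Back to the barrier. What is the size of the dispersion term's part in it?

A: At B3LYP-D3(BJ)/def2-SVP, in electronic energy, the D3(BJ) dispersion term moves the barrier, counted from the minimum at the reactant end of the path, by 0.7 kcal/mol, which counts as about the same.

B: And the shift for ωB97M-V/def2-TZVP, which way and how large?

A: Set against B3LYP-D3(BJ)/def2-SVP, ωB97M-V/def2-TZVP//B3LYP-D3(BJ)/def2-SVP raises the barrier, counted from the minimum at the reactant end of the path, by 6.1 kcal/mol, both in electronic energy in the gas phase.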